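The forecaster reasoned at the sight of the structures that the trifluoroacetyl group would pull electron density from the anionic nitrogen. The structures themselves are these: `C[N+:1](=[CH2:3])[N-:4]C(=O)C(F)(F)F.C=CC[CH:6]=[CH2:5]>>C=CC[C@H:6]1[N:4](C(=O)C(F)(F)F)[N:1](C)[CH2:3][CH2:5]1`. As drawn, from left to right, this step is a 1,3-dipolar cycloaddition of an azomethine imine to an alkene. Partner A is `[CH2:3]=[N+:1](C)[N-:4]C(=O)C(F)(F)F`, which bears N1, C3 and N4, and partner B is `C=CC[CH:6]=[CH2:5]`, which bears C5 and C6.

What can be read off the drawing? In partner A, N1 bears a methyl group and is joined by a double bond to C3, and N4 bears the trifluoroacetyl group and the formal negative charge. Two new bonds must form, C3-C5 and N4-C6. C3-N1 drops to a single bond, and so does C5-C6. The other double bond of partner B stays in the allyl group on C6. The product holds a five-membered ring of two nitrogens and three carbons.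

The drawing leaves three things open: how long the forming bonds are at the transition state, what that transition state looks like, and how high the barrier is. The forecaster concluded that partner A would be electron-poor and that partner B would act as the electron donor. It expected the more nucleophilic terminal carbon C5 to attack the electrophilic methylene C3. The forecaster reasoned that N4-C6 would lag because the acylated N4 would donate poorly and the internal carbon C6 would be harder to reach. It judged that C3-C5 would be clearly the shorter of the two forming bonds. The forecaster concluded that with such lengths and with incomplete charge transfer the transition state would be central. It reasoned that the barrier would join the electronic cost of bringing a stabilised dipole to a simple alkene with the entropic penalty of uniting two molecules.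

Is there a single saddle point to examine at all? Along the path the bonds change in one stage, and the transition state has a single imaginary frequency of 323i cm-1.

How long is each forming bond at that point? The optimised structure has a C3-C5 distance of 2.17 Å at the transition state. The forecast of 2.15 Å for C3-C5 turned out 0.02 Å too short, which counts as a hit. The other new bond needs the same check, and the saddle point has an N4-C6 distance of 2.36 Å. The forecast of 2.40 Å for N4-C6 turned out 0.04 Å too long, which counts as a hit. For scale, the closed ring has a C3-C5 distance of 1.54 Å at the product end of the path and an N4-C6 distance of 1.48 Å.

A length alone leaves a question open, since it needs a measure of bonding beside it. The bond orders are of Wiberg's kind, in the IAO basis and the charges are IAO charges, at B3LYP-D3(BJ)/def2-SVP. How far has each bond come? The transition state shows C3-C5 with a bond order of 0.38 at the transition state and N4-C6 with a bond order of 0.23. The two bonds drawn double in the reactants stand at C3-N1 with a bond order of 1.41 and C5-C6 with a bond order of 1.56. As shares of the whole change, C3-C5 stands at 38% of its change in bond order, and N4-C6 stands at 25% of its change in bond order. On average the two forming bonds stand at 31% of their change in bond order, and the step has a synchronicity of 0.78 at the transition state. What, then, does the transition state look like? The blind forecast that the transition state would be central does not hold: the transition state is early.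

That leaves the energy. What follows is free energy (low modes after Grimme, 1 M) at ωB97M-V/def2-TZVP on geometries from B3LYP-D3(BJ)/def2-SVP in the gas phase, with each barrier counted from the separated molecules, wherever nothing else is named. The path computed for this step runs through the endo saddle point. Where does the path end? The calculation places its end at a reaction energy of -31.9 kcal/mol between the separate, relaxed molecules of the two sides, in free energy (low modes after Grimme, 1 M) at ωB97M-V/def2-TZVP//B3LYP-D3(BJ)/def2-SVP in the gas phase.

What does it cost to bend the partners into the shape of the saddle point? The electronic distortion energy of partner A at B3LYP-D3(BJ)/def2-SVP in the gas phase, 15.7 kcal/mol, is larger than that of partner B, 6.8 kcal/mol. What comes back from their contact? Set against that cost stands an electronic interaction energy of -18.4 kcal/mol between the two distorted partners at the transition state at B3LYP-D3(BJ)/def2-SVP in the gas phase. The 15.7 kcal/mol of electronic energy to distort partner A, the 6.8 kcal/mol of electronic energy to distort partner B and the electronic interaction energy of -18.4 kcal/mol between them add up to the barrier of 4.1 kcal/mol in electronic energy above the separated molecules at B3LYP-D3(BJ)/def2-SVP in the gas phase.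

How high, then, is the climb that the drawing left open? The step has a barrier of 24.3 kcal/mol above the separated molecules, in free energy (low modes after Grimme, 1 M) at ωB97M-V/def2-TZVP//B3LYP-D3(BJ)/def2-SVP in the gas phase. The blind forecast of 27.0 kcal/mol for the barrier in free energy (low modes after Grimme, 1 M) above the separated molecules at ωB97M-V/def2-TZVP//B3LYP-D3(BJ)/def2-SVP in the gas phase turned out 2.7 kcal/mol too high.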